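Let us start at the board with what the drawing gives us. On the left stands `C[N-:5][N+:6]#[C:4]C(C)(C)C`. C4 carries the tert-butyl group and is tied to N6, N6 is tied to N5, and N5 carries a methyl group. The formal charges sit on this chain: plus on N6, minus on N5. Beside it we write `[CH2:7]=[CH:2][N+](=O)[O-]`. C2 carries the nitro group and one hydrogen, and C7 is the methylene end of the double bond. On the right we draw `CN1C[C@@H]([N+](=O)[O-])C(C(C)(C)C)=N1`. We put the whole step on the board with its labels: `CC(C)(C)[C:4]#[N+:6][N-:5]C.O=[N+]([O-])[CH:2]=[CH2:7]>>CC(C)(C)[C:4]1=[N:6][N:5](C)[CH2:7][C@H:2]1[N+](=O)[O-]`.

The step drawn here, read from left to right, is a 1,3-dipolar cycloaddition of a nitrile imine to an alkene.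

Now we count what the drawing demands. Two bonds form, C4-C2 and N5-C7. The chain of three atoms C4, N6, N5 meets the pair C2, C7, so a ring of five atoms closes. In that ring the tert-butyl group stays on C4, the methyl group stays on N5, and the nitro group stays on C2, which is now drawn as a stereocentre. C2-C7 drops to a single bond. C4-N6 is drawn triple on the left and double on the right. The two formal charges of the chain are gone from the drawing on the right.

We fix our terms for the walk along the path. The setting, unless another is named: electronic energy, B3LYP-D3(BJ)/def2-SVP, the gas phase, with a barrier measured from the complex of the two partners. Likewise, the bond orders are of Wiberg's kind, in the IAO basis. The path has a single stage.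

Let us keep our eyes on the two pairs of atoms, C4 with C2 and N5 with C7. Once 25% of the stretch of the path in which the bonds change lies behind, the electronic energy at B3LYP-D3(BJ)/def2-SVP in the gas phase has come to 2.9 kcal/mol above the complex of the two partners; C4-C2 measures 2.58 Å (bond order 0.13), N5-C7 measures 2.25 Å (0.25).

Where does the transition state lie? The transition state is reached at 32% of the stretch of the path in which the bonds change.

How high does it stand? The calculation finds a 3.1 kcal/mol barrier in electronic energy above the complex of the two partners at B3LYP-D3(BJ)/def2-SVP in the gas phase. Beside it stands a 4.3 kcal/mol barrier in electronic energy above the complex of the two partners at ωB97M-V/def2-TZVP//B3LYP-D3(BJ)/def2-SVP in the gas phase.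

Is this transition state early or late? Early or late is judged here by the bond orders: on average the two forming bonds have come 22% of their way at the transition state (early under 40%, late over 60%), which makes it early; the place on the way, in per cent of the stretch, is a second measure.

Back to C4-C2 and N5-C7, on the stretch past the transition state. Once 99% of the stretch of the path in which the bonds change lies behind, the electronic energy at B3LYP-D3(BJ)/def2-SVP in the gas phase has come to 43.5 kcal/mol below the complex of the two partners; C4-C2 measures 1.69 Å (bond order 0.90), N5-C7 measures 1.50 Å (0.95). At 99% of that stretch the path is not yet at its end: the energy there lies 12.4 kcal/mol above the minimum at the product end of the path. Over the whole path we have a reaction energy of -55.9 kcal/mol in electronic energy between the minima at the two ends of the path at B3LYP-D3(BJ)/def2-SVP in the gas phase.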